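`C1CC1[N+:3](=[CH2:7])[O-:6].CN(C)C(=O)[C:5]#[N:2]`

The ring of atoms in which the bonds change has five members at the saddle point: C7, N3, O6, C5 and N2, drawn from the two molecules of this reaction: `C1CC1[N+:3](=[CH2:7])[O-:6].CN(C)C(=O)[C:5]#[N:2]>>CN(C)C(=O)[C:5]1=[N:2][CH2:7][N:3](C2CC2)[O:6]1`. The step drawn here, read from left to right, is a 1,3-dipolar cycloaddition of a nitrone to a nitrile.

Which atoms does each molecule bring? The nitrone `[CH2:7]=[N+:3]([O-:6])C1CC1` brings three of them in a chain: C7, N3 and O6. C7 is a methylene end, doubly bonded to N3. N3 carries the formal positive charge, and O6, joined to N3 by a single bond, carries the formal negative charge. The nitrile `CN(C)C(=O)[C:5]#[N:2]` brings the other two, C5 and N2, joined by a triple bond.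

What stands on these atoms beyond the bonds of the ring? C7 bears two hydrogens. N3 bears a cyclopropyl group, joined through one of its ring carbons. O6 bears no further group. C5 is bonded to the carbonyl carbon of a dimethylamide group, whose nitrogen carries two methyl groups. N2 is the end of the cyano group and bears no further group.

Which new bonds connect the two molecules? Two bonds form. C7-N2 is a new bond between the methylene end and the nitrile nitrogen. O6-C5 is a new bond between the oxygen and the nitrile carbon. These two links join the chain of three atoms to the pair, and a ring closes in the order C5, N2, C7, N3, O6 and back to C5.

What becomes of the bonds already there? C7-N3 drops to a single bond, and C7 ends as a methylene group between N2 and N3. N2-C5 goes from a triple bond to a double bond as drawn, and that double bond stands in the ring of the product. N3-O6 is drawn as a single bond on both sides of the arrow, and the formal charges on N3 and O6 are gone in the product.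

What does the product carry? The product `CN(C)C(=O)[C:5]1=[N:2][CH2:7][N:3](C2CC2)[O:6]1` is a neutral ring. C5 keeps the dimethylamide group and has O6 and N2 as its ring neighbours. N3 keeps the cyclopropyl group and has C7 and O6 as its ring neighbours.

Counted from the complex of the two partners, the energies are electronic, at B3LYP-D3(BJ)/def2-SVP in the gas phase; how far a bond has come is measured by the share made of its change in Wiberg bond order from end to end of the path. 19.1 kcal/mol is the barrier, -11.8 kcal/mol the reaction energy. The saddle point has C7-N2 at 1.93 Å (bond order 0.47) and O6-C5 at 1.94 Å (bond order 0.40).

41%: so far, on the mean, the two forming bonds have come at the saddle point; over 57 steps of the class, computed alike, the median is 40%, and the middle eight tenths run from 36% to 42%: this step lies at the upper edge of that span, within a point of its end. These steps split at their median reaction energy, -16.6 kcal/mol: the more downhill half has its saddle points at a median of 39%, the other half at 41%: in this class the bonds have come less far at the saddle points of the more downhill steps; this step is of the less downhill half. From class to class: of the 154 classes computed alike, the third whose median reaction energies are the most downhill (-108.0 kcal/mol to -35.0 kcal/mol) has its classes' saddle points at a median of 26%, the middle third 39%, the third at the uphill end (-10.0 kcal/mol to +38.3 kcal/mol) 51%; this step's class, at -16.6 kcal/mol, is of the middle third; for related steps textbooks know this direction, the more downhill the earlier the saddle point, as the Hammond postulate. A next step of this step's class has 4 points to allow for around the class's median: eight of ten or more of its steps keep within that; less far the more downhill that next step is.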